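A: Start with the drawing, `CCO[C@H:1]1[CH:8]=[CH:5][CH:6]=[CH:3]1`. A five-membered carbon ring holds two double bonds, and C1 is the one saturated ring carbon. C1 bears the ethoxy group through its oxygen, and it bears H1. Its ring neighbours are C8 and C3, each an end of the diene.

B: And the other side, `CCO[C:1]1=[CH:8][CH:5]=[CH:6][CH2:3]1`?

A: There the former H1 sits on C3, which has become the saturated carbon. H1-C1 breaks and H1-C3 forms. C1-C8 rises to a double bond, C8-C5 drops to a single bond, C5-C6 rises to a double bond, and C6-C3 drops to a single bond. The ethoxy oxygen now stands on a doubly bonded carbon, at the end of the diene.

B: So a hydrogen passes between two adjacent ring carbons and the diene shifts round. How high is the saddle point, and how does the number depend on the level chosen?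

A: A convention comes before any energy: barriers are counted from the reactant at its lowest located minimum; unless something else is named they are given in electronic energy, in the gas phase, at B3LYP-D3(BJ)/def2-SVP. All structures were optimised there, and every other level is a single point on them. For the climb the calculation finds a 21.8 kcal/mol barrier in electronic energy above the reactant at its lowest located minimum at B3LYP-D3(BJ)/def2-SVP in the gas phase.

B: And the balance between the two isomers?

A: The step comes with a reaction energy in electronic energy between the separate, relaxed molecules of the two sides at B3LYP-D3(BJ)/def2-SVP in the gas phase that comes to -12.5 kcal/mol.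

B: Now the other levels. Take first the ones that keep the basis set of the geometry.

A: One of them yields an 18.8 kcal/mol barrier in electronic energy above the reactant at its lowest located minimum at PBE0-D3(BJ)/def2-SVP//B3LYP-D3(BJ)/def2-SVP in the gas phase. Against the starting level, going from B3LYP-D3(BJ)/def2-SVP to PBE0-D3(BJ)/def2-SVP//B3LYP-D3(BJ)/def2-SVP, in electronic energy in the gas phase, lowers the barrier, counted from the reactant at its lowest located minimum, by 3.1 kcal/mol.

B: The second of that kind?

A: Here, going from B3LYP-D3(BJ)/def2-SVP to ωB97X-D/def2-SVP//B3LYP-D3(BJ)/def2-SVP, in electronic energy in the gas phase, moves the barrier, counted from the reactant at its lowest located minimum, by 0.9 kcal/mol, which counts as about the same.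

B: What happens with that same name and the other basis set?

A: In that case, going from B3LYP-D3(BJ)/def2-SVP to ωB97X-D/def2-TZVP//B3LYP-D3(BJ)/def2-SVP, in electronic energy in the gas phase, moves the barrier, counted from the reactant at its lowest located minimum, by 0.9 kcal/mol, which counts as about the same.

B: Two levels remain, both with that other basis set.

A: One single point returns a 21.9 kcal/mol barrier in electronic energy above the reactant at its lowest located minimum at M06-2X/def2-TZVP//B3LYP-D3(BJ)/def2-SVP in the gas phase. For the comparison, going from B3LYP-D3(BJ)/def2-SVP to M06-2X/def2-TZVP//B3LYP-D3(BJ)/def2-SVP, in electronic energy in the gas phase, moves the barrier, counted from the reactant at its lowest located minimum, by 0.1 kcal/mol, which counts as about the same.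

B: And its reaction energy?

A: This level has a reaction energy in electronic energy between the separate, relaxed molecules of the two sides at M06-2X/def2-TZVP//B3LYP-D3(BJ)/def2-SVP in the gas phase that comes to -11.4 kcal/mol.

B: Then the remaining one.

A: Its single point puts the saddle point at a 23.3 kcal/mol barrier in electronic energy above the reactant at its lowest located minimum at ωB97M-V/def2-TZVP//B3LYP-D3(BJ)/def2-SVP in the gas phase.

B: And the shift?

A: For this one, going from B3LYP-D3(BJ)/def2-SVP to ωB97M-V/def2-TZVP//B3LYP-D3(BJ)/def2-SVP, in electronic energy in the gas phase, raises the barrier, counted from the reactant at its lowest located minimum, by 1.5 kcal/mol.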